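Chloroketene, `O=[C:2]=[CH:3]Cl`, carries a chlorine and a hydrogen on its terminal carbon C3. C3 is doubly bonded to the central carbon C2, and C2 is doubly bonded to the ketene oxygen. Methyl glyoxylate, `COC(=O)[CH:4]=[O:7]`, is an aldehyde: C4 bears one hydrogen, is doubly bonded to the oxygen O7 and is joined directly to the carbon of a methyl ester group. Joining the two molecules requires two new bonds. C3-C4 forms between the terminal ketene carbon and the aldehyde carbon, and C2-O7 forms between the central ketene carbon and the aldehyde oxygen. In the same step C3-C2 drops to a single bond and C4-O7 drops to a single bond. The product is a lactone with a ring of four atoms, one of them oxygen. Around this ring stand C2, C3, C4 and O7, and the ketene oxygen remains on C2 as a carbonyl group outside the ring. C3 and C4 both become stereocentres.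

Two diastereomeric products can therefore be drawn from the same pair of molecules: the cis lactone `COC(=O)[C@@H:4]1[O:7][C:2](=O)[C@@H:3]1Cl` and the trans lactone `COC(=O)[C@H:4]1[O:7][C:2](=O)[C@@H:3]1Cl`. As drawn, the two share their configuration at C3 and differ at C4. The fork thus lies in the stereochemistry alone, and the two paths carry the names of their products. The cis lactone path is `O=[C:2]=[CH:3]Cl.COC(=O)[CH:4]=[O:7]>>COC(=O)[C@H:4]1[C@@H:3](Cl)[C:2](=O)[O:7]1`, and the trans lactone path is `O=[C:2]=[CH:3]Cl.COC(=O)[CH:4]=[O:7]>>COC(=O)[C@@H:4]1[C@@H:3](Cl)[C:2](=O)[O:7]1`. In the calculation both transition states have the ester carbonyl group s-trans to the reacting C4-O7 double bond.

The forecaster reasoned that the aldehyde oxygen would reach for the central ketene carbon first and that the other new bond would still be long at the saddle point. The forecaster thought that direct contact between the chlorine and the ester group would be weak at that stage. It reasoned that the stereochemical outcome would depend on how the ketene tilts. The forecaster expected the chlorine on the cis lactone path to point away from the aldehyde framework during the oxygen attack. It also expected the ester group to make a stabilizing contact with the ketene terminus. The forecaster assumed that the chlorine would swing toward the ester group only as the ring closes. The trans lactone path would have to hold the chlorine over the aldehyde side from the start. The forecaster reasoned that this placement would be unfavourable in the oxygen-led approach. The forecaster expected that the cis lactone path would have the lower barrier.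

Barriers are counted from the separated molecules; unless something else is named they are given in electronic energy, in the gas phase, at ωB97M-V/def2-TZVP//B3LYP-D3(BJ)/def2-SVP. For the two barriers, the blind forecast that the cis lactone path would have the lower barrier does not hold: the barrier in electronic energy above the separated molecules at ωB97M-V/def2-TZVP//B3LYP-D3(BJ)/def2-SVP in the gas phase on the trans lactone path, 16.7 kcal/mol, and that on the cis lactone path, 17.0 kcal/mol, are about the same. Set side by side, the barrier in electronic energy above the separated molecules at ωB97M-V/def2-TZVP//B3LYP-D3(BJ)/def2-SVP in the gas phase of the cis lactone path and that of the trans lactone path lie 0.3 kcal/mol apart, which counts as about the same. The trans lactone path and the cis lactone path lie too close to name a winner.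

The next question concerns the saddle points themselves. By bond order is meant the Wiberg bond order in the IAO basis, by charge the IAO charge, at B3LYP-D3(BJ)/def2-SVP. On the position along each path, the transition state is early in both paths. Atom by atom and bond by bond, the two paths are about the same in the mean share of their change in bond order that the two forming bonds have made, the charge on C3, the charge on C2, the charge on C4, the charge on O7 and the synchronicity, all at the transition state.

The two products come next, each taken as a separate relaxed molecule. The reaction energy in electronic energy between the separate, relaxed molecules of the two sides at ωB97M-V/def2-TZVP//B3LYP-D3(BJ)/def2-SVP in the gas phase on the trans lactone path, -40.4 kcal/mol, and that on the cis lactone path, -40.4 kcal/mol, are about the same. A second pair of barrier heights remains to be set beside the first. Next comes a barrier on the cis lactone path of 11.2 kcal/mol in electronic energy above the separated molecules at B3LYP-D3(BJ)/def2-SVP in the gas phase. Beside it stands a barrier on the trans lactone path of 11.2 kcal/mol in electronic energy above the separated molecules at B3LYP-D3(BJ)/def2-SVP in the gas phase. The barrier in electronic energy above the separated molecules at B3LYP-D3(BJ)/def2-SVP in the gas phase on the trans lactone path, 11.2 kcal/mol, and that on the cis lactone path, 11.2 kcal/mol, are about the same.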